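Let us put the step on the board: `C[C:1](=[O:5])/[CH:4]=[C:8](/C=O)[CH3:7]>>C/[C:1]([OH:5])=[CH:4]/[C:8](C=O)=[CH2:7]`. The forecaster thought straight away of the methyl carbon C7, held on the same side as the ketone and close to O5.

As drawn, from left to right, this step is a [1,5] sigmatropic shift of hydrogen from a methyl group, cis to the carbonyl group, to the oxygen of an enone or enal, giving a dienol.

Now we read the drawing with care. C1 carries a methyl group and the carbonyl oxygen O5. C4 bears one hydrogen and links C1 to C8. C8 carries the formyl group and the methyl carbon C7. The H7-C7 bond breaks and the H7-O5 bond forms. Along the chain, C7-C8 rises to a double bond, C8-C4 drops to a single bond, C4-C1 rises to a double bond and C1-O5 drops to a single bond. The drawn product has a hydroxyl group on C1 and a methylene end at C7.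

Somebody with only these drawings has three things to settle: the height of the barrier, the lengths of the two bonds to H7, and the position of the saddle point. The forecaster reasoned that a methyl carbon-hydrogen bond has to break here with only the cyclic array to assist. It thought that the enol product should lie uphill of the ketone. The forecaster reasoned that the barrier should carry the cost of that broken bond and also feel the uphill balance. The forecaster concluded that the saddle point should be late, since a product uphill of the reactant would pull it toward the product side. At such a saddle point one would expect the H7-C7 bond to be well stretched and the H7-O5 bond to be substantially formed. The hydrogen would sit closer to oxygen than to carbon.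

Now we turn to the calculation. Here the level is ωB97M-V/def2-TZVP//B3LYP-D3(BJ)/def2-SVP in the gas phase, energies are told in free energy (low modes after Grimme, 1 M) and a barrier is measured from the reactant at its lowest located minimum, save where something else is named. For the climb over the saddle point, one set of structures, the saddle point and the minima on both sides as optimised at B3LYP-D3(BJ)/def2-SVP, gives a barrier in free energy (low modes after Grimme, 1 M) above the reactant at its lowest located minimum in the gas phase of 27.7 kcal/mol at B3LYP-D3(BJ)/def2-SVP, 33.1 kcal/mol at M06-2X/6-31G(d), 26.1 kcal/mol at PBE0-D3(BJ)/def2-SVP, 26.8 kcal/mol at PBE0-D3(BJ)/def2-TZVP and 31.1 kcal/mol at ωB97M-V/def2-TZVP. The blind forecast of 33.0 kcal/mol for the barrier in free energy (low modes after Grimme, 1 M) above the reactant at its lowest located minimum at ωB97M-V/def2-TZVP//B3LYP-D3(BJ)/def2-SVP in the gas phase came out 1.9 kcal/mol too high, which counts as a hit.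

We look next at the other end of the path, where the calculation has a 7.2 kcal/mol reaction energy between the reactant and the product, each at its lowest located minimum, in free energy (low modes after Grimme, 1 M) at ωB97M-V/def2-TZVP//B3LYP-D3(BJ)/def2-SVP in the gas phase. What does a surrounding continuum do to the climb? For acetonitrile, the barrier, counted from the reactant at its lowest located minimum, rises by 1.6 kcal/mol on the way from the gas phase into the SMD (solvation model based on density) continuum model of acetonitrile, at B3LYP-D3(BJ)/def2-SVP, in electronic energy. For toluene, the barrier, counted from the reactant at its lowest located minimum, moves by 0.8 kcal/mol on the way from the gas phase into the SMD (solvation model based on density) continuum model of toluene, at B3LYP-D3(BJ)/def2-SVP, in electronic energy: the two values count as about the same.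

Now the geometry around the travelling hydrogen. The computed reactant has H7-C7 measuring 1.10 Å at the reactant end of the path. The optimised saddle point has H7-C7 measuring 1.38 Å at the transition state. The forecast of 1.42 Å for H7-C7 came out 0.04 Å too long, which counts as a hit. On the oxygen side, the computed product has H7-O5 measuring 0.97 Å at the product end of the path, and the saddle point has H7-O5 measuring 1.25 Å at the transition state. As for the bond to oxygen, the forecast of 1.24 Å for H7-O5 came out 0.01 Å too short, which counts as a hit.

For the bonding at the saddle point, by bond order is meant the Wiberg bond order in the IAO basis, by charge the IAO charge, at B3LYP-D3(BJ)/def2-SVP. The two bonds to the travelling hydrogen show a bond order of 0.44 for H7-C7 at the transition state and a bond order of 0.42 for H7-O5. In the carbon frame we find a bond order of 1.33 for C7-C8, a bond order of 1.33 for C4-C1 and a bond order of 1.40 for C8-C4. The carbonyl end of the chain has a bond order of 1.43 for C1-O5. On the travelling hydrogen we set H7 with a charge of 0.16 e at the reactant end of the path beside H7 with a charge of 0.27 e at the transition state. On the carbon it leaves we set C7 with a charge of -0.40 e at the reactant end of the path beside C7 with a charge of -0.45 e at the transition state. On the oxygen that receives it we set O5 with a charge of -0.41 e at the reactant end of the path beside O5 with a charge of -0.42 e at the transition state.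

How far along are the two bonds to the hydrogen? H7-C7 has covered 54% of the way to its product bond order. H7-O5 has covered 50% of the way to its product bond order. At the transition state, H7-C7 and H7-O5 are about equally far along. On average the two forming and breaking bonds stand at 52% of their change in bond order at the transition state. And the shape of the whole path? Along the path the bonds change in one stage. Where does the saddle point stand? The blind forecast that the transition state would be late does not hold: the saddle point is central.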